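The question is how high the barrier of the step `CC(C)C[C:5](=[O:6])[CH:2]=[C:8]=[O:1].C[C:4](C(F)(F)F)=[O:10]>>CC(C)C[C:5]1=[CH:2][C:8](=[O:1])[O:10][C@@:4](C)(C(F)(F)F)[O:6]1` stands, how long the forming bonds are at the transition state, and where on the path that transition state lies.

At first sight the forecaster thought that the ketene carbon C8 would be a very hard electrophile between a cumulated oxygen and a conjugated enone. It reasoned that the ketone oxygen O10 would therefore reach C8 first. The forecaster expected that bond to be advanced at the transition state. It reasoned that O6-C4 would lag as the attack of the enone oxygen on the ketone carbon. The forecaster thought the trifluoromethyl group on C4 would work in two opposite ways. That group should make C4 more electrophilic and pull the geometry toward balance by helping the lagging bond. It should also withdraw density from O10 and weaken the contact with C8. The forecaster expected the entropy lost on bimolecular association to add to a free-energy barrier counted from the separated molecules. Its estimate of the barrier would include that cost. The forecaster expected C8-O10 to be close to a forming bond at the saddle point and O6-C4 to be still long. It concluded that the transition state would be central overall, with one bond advanced and the other trailing.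

Read from the drawing, two bonds form, O6-C4 and C8-O10. The product holds a six-membered ring. C4-O10, O6-C5 and C2-C8 each drop to a single bond, and C5-C2 rises to a double bond. The step drawn here, read from left to right, is a [4+2] cycloaddition of an alpha-oxoketene with a carbonyl compound to a 1,3-dioxin-4-one. Partner A is `CC(C)C[C:5](=[O:6])[CH:2]=[C:8]=[O:1]`, which bears O1, C2, C5, O6 and C8, and partner B is `C[C:4](=[O:10])C(F)(F)F`, which bears C4 and O10.

For the height of the step, what follows is free energy (low modes after Grimme, 1 M) at ωB97M-V/def2-TZVP on geometries from B3LYP-D3(BJ)/def2-SVP in the gas phase wherever nothing else is named, with each barrier counted from the separated molecules. The calculation arrives at a barrier of 17.1 kcal/mol in free energy (low modes after Grimme, 1 M) above the separated molecules at ωB97M-V/def2-TZVP//B3LYP-D3(BJ)/def2-SVP in the gas phase. The blind forecast of 24.0 kcal/mol for the barrier in free energy (low modes after Grimme, 1 M) above the separated molecules at ωB97M-V/def2-TZVP//B3LYP-D3(BJ)/def2-SVP in the gas phase lies 6.9 kcal/mol over the calculated value. Beyond the saddle point comes a reaction energy of -11.6 kcal/mol in free energy (low modes after Grimme, 1 M) between the separate, relaxed molecules of the two sides at ωB97M-V/def2-TZVP//B3LYP-D3(BJ)/def2-SVP in the gas phase.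

On the shapes of the two partners, the electronic distortion energy of partner A at B3LYP-D3(BJ)/def2-SVP in the gas phase, 11.9 kcal/mol, is larger than that of partner B, 5.2 kcal/mol. Opposite that cost stands an electronic interaction energy of -21.2 kcal/mol between the two distorted partners at the transition state at B3LYP-D3(BJ)/def2-SVP in the gas phase. Among the frontier orbitals, the calculation places the HOMO of partner A at -7.0 eV at B3LYP-D3(BJ)/def2-SVP and the LUMO of partner B at -1.7 eV at B3LYP-D3(BJ)/def2-SVP. The gap from the HOMO of partner B to the LUMO of partner A at B3LYP-D3(BJ)/def2-SVP, 6.2 eV, is larger than the gap from the HOMO of partner A to the LUMO of partner B at B3LYP-D3(BJ)/def2-SVP, 5.4 eV.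

Now the geometry of the saddle point. The optimised structure has an O6-C4 distance of 2.06 Å at the transition state, set against an O6-C4 distance of 1.43 Å at the product end of the path. The blind forecast of 2.30 Å for O6-C4 at the transition state is 0.24 Å longer than the calculated value. The other forming bond stands at a C8-O10 distance of 2.08 Å, set against a C8-O10 distance of 1.39 Å at the product end of the path. The blind forecast of 1.75 Å for C8-O10 at the transition state is 0.33 Å shorter than the calculated value.

How far have the bonds come? Here bond orders are Wiberg bond orders in the IAO basis and charges are IAO charges, at B3LYP-D3(BJ)/def2-SVP. The two new bonds carry an O6-C4 bond order of 0.23 at the transition state and a C8-O10 bond order of 0.21. Among the bonds of the old framework, the same structure has a C5-C2 bond order of 1.22 and an O6-C5 bond order of 1.58. It also has a C2-C8 bond order of 1.44, a C4-O10 bond order of 1.63 and a C8-O1 bond order of 2.08. Between the molecules, partner A has given up 0.03 e of charge at the transition state, and partner B has taken up 0.03 e of charge at the transition state. The path has a single stage, and along the path O6-C4 and C8-O10 change together. The calculation reports a synchronicity of 0.92 at the transition state, and at the transition state, O6-C4 and C8-O10 are about equally far along. O6-C4 has covered 25% of the way to its product bond order at the transition state, and C8-O10 has covered 21% of the way to its product bond order. On average the two forming bonds stand at 23% of their change in bond order. The blind forecast that the transition state would be central does not hold: this is an early transition state.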